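Read from the drawn structures, the case is a linear three-atom unit meeting one double bond of a quinone. In `Br[C:9]#[N+:4][O-:1]` the carbon C9 carries a bromine and is triply bonded to N4, which bears a formal positive charge; O1, bonded to N4, bears the formal negative charge. In `O=C1C=CC(=O)[CH:2]=[C:3]1Cl` the reacting carbons are C2 and C3. C3 carries a chlorine, C2 carries a hydrogen, and each of them stands next to one of the two carbonyl groups of the six-membered ring. The second double bond of that ring, which has no halogen, takes no part.

The product `O=C1C=CC(=O)[C@H:2]2[O:1][N:4]=[C:9](Br)[C@@:3]12Cl` shows what must happen. C9-C3 forms and O1-C2 forms, so a new ring made of O1, N4, C9, C3 and C2 is fused to the old one. C9-N4 drops to a double bond and C3-C2 drops to a single bond. C3 ends as a carbon with four different neighbours, among them the chlorine and the carbon that holds the bromine. At the saddle point the reacting atoms form a ring of five atoms.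

A barrier for such a step is always a barrier at a named level of theory. The saddle point and the minima on both sides were optimised once, and every other level enters as a single point on those structures. Two questions are then open. By how much does the barrier differ when the level is changed? And what values of the barrier stand behind those differences?

For the energies that follow, the level is B3LYP-D3(BJ)/def2-SVP in the gas phase and the energies are given in electronic energy, unless something else is named; a barrier is counted from the separated molecules.

The shifts are taken in the order of the level names, starting with the change of functional at the same basis set: set against B3LYP-D3(BJ)/def2-SVP, PBE0-D3(BJ)/def2-SVP//B3LYP-D3(BJ)/def2-SVP moves the barrier, counted from the separated molecules, by 0.4 kcal/mol, which counts as about the same, both in electronic energy in the gas phase. With the triple-zeta basis set, set against B3LYP-D3(BJ)/def2-SVP, PBE0-D3(BJ)/def2-TZVP//B3LYP-D3(BJ)/def2-SVP raises the barrier, counted from the separated molecules, by 3.0 kcal/mol, both in electronic energy in the gas phase. For the next level in the list, set against B3LYP-D3(BJ)/def2-SVP, ωB97M-V/def2-TZVP//B3LYP-D3(BJ)/def2-SVP raises the barrier, counted from the separated molecules, by 4.7 kcal/mol, both in electronic energy in the gas phase. Finally, set against B3LYP-D3(BJ)/def2-SVP, ωB97X-D/def2-SVP//B3LYP-D3(BJ)/def2-SVP raises the barrier, counted from the separated molecules, by 5.4 kcal/mol, both in electronic energy in the gas phase.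

What is shown by these four entries concerns this one saddle point and these levels only. As for the barriers themselves, with the saddle point and the minima on both sides kept as optimised at B3LYP-D3(BJ)/def2-SVP, the barrier in electronic energy above the separated molecules in the gas phase comes to 5.2 kcal/mol at B3LYP-D3(BJ)/def2-SVP, 5.6 kcal/mol at PBE0-D3(BJ)/def2-SVP, 8.2 kcal/mol at PBE0-D3(BJ)/def2-TZVP, 10.0 kcal/mol at ωB97M-V/def2-TZVP and 10.6 kcal/mol at ωB97X-D/def2-SVP.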